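`C[C:6]1=[C:3](C)[C@@H:1](C(F)(F)F)[C:5]1=O>>C[C:6](/[C:3](C)=[CH:1]\C(F)(F)F)=[C:5]=O`

`C[C:6]1=[C:3](C)[C@H:1](Cl)[C:5]1=O>>C[C:6](/[C:3](C)=[CH:1]\Cl)=[C:5]=O`

As drawn, from left to right, either reaction is an electrocyclic ring opening of a cyclobutenone to a vinylketene.

The core is the same in the trifluoromethyl member and the chloro member: a ring of four carbon atoms, C1, C3, C6 and C5. C5 is the carbonyl carbon, C6 and C3 share the ring double bond and each carries a methyl group, and C1 is a saturated stereocentre bearing one hydrogen and bonded to C3 and C5. In both reactions one bond breaks, C5-C1, and the ring opens; no bond forms between atoms that were apart. Of the bonds that remain, C5-C6 rises to a double bond, C3-C1 rises to a double bond, and C6-C3 drops to a single bond. The one group that is changed sits on C1: a trifluoromethyl group in the trifluoromethyl member, a chlorine atom in the chloro member. That atom is one end of the breaking bond C5-C1, and it keeps the changed group in the product. Each product is an open chain, with C5 doubly bonded to C6 and to oxygen, and with the changed group on the alkene carbon C1.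

Either member's barrier starts from the reactant at its lowest located minimum; at 1.0 kcal/mol or less a gap counts as too close to call; every barrier below is an electronic energy in the gas phase; each structure is the one optimised at B3LYP-D3(BJ)/def2-SVP, whatever the level of its energy.

At B3LYP/def2-SVP one finds a barrier of 29.3 kcal/mol for the trifluoromethyl member and of 36.3 kcal/mol for the chloro member; the trifluoromethyl member's is the lower by 7.0 kcal/mol.

The trifluoromethyl member's barrier stands at 28.6 kcal/mol and the chloro member's at 35.5 kcal/mol at B3LYP-D3(BJ)/def2-SVP; the gap is 6.9 kcal/mol, and the lower barrier is the trifluoromethyl member's.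

From B3LYP/def2-SVP to B3LYP-D3(BJ)/def2-SVP the trifluoromethyl member's barrier moves by -0.7 kcal/mol and the chloro member's by -0.8 kcal/mol; the gap, the chloro member's barrier less the trifluoromethyl member's, goes from +7.0 kcal/mol to +6.9 kcal/mol: a move of 0.1 kcal/mol.

Across 350 counted pairs of 307 reactions in this class, by size, the median move is 0.6 kcal/mol for a barrier and 0.3 kcal/mol for a gap, and eight gaps of ten move by 0.7 kcal/mol or less; among the 221 pairs with a called gap at B3LYP/def2-SVP the order is the same at B3LYP-D3(BJ)/def2-SVP for 211, the other way round for none and too close to call for 10; this pair is among those counted.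

Where a further pair of the class comes in, the estimate of the gap at B3LYP-D3(BJ)/def2-SVP is the gap at B3LYP/def2-SVP, to within 0.7 kcal/mol in eight cases of ten; a single barrier is another matter: its median move, 0.6 kcal/mol, is at least twice the gap's, 0.3 kcal/mol; these numbers are on the change of level alone, not on how true either level is.

This pair's own move of the gap, 0.1 kcal/mol, lies within the 0.7 kcal/mol that covers eight cases of ten; the trifluoromethyl member has the lower barrier at B3LYP/def2-SVP and at B3LYP-D3(BJ)/def2-SVP alike: the order holds.

How often such an estimate holds was counted on some computed cases of the class; for further cases it may hold less often.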